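Start with what sits on and around the reacting atoms in `C/[C:5](=[CH:1]/[C:2](c1cccc([N+](=O)[O-])c1)=[O:4])[O:6][SiH3:7]>>C[C:5](/[CH:1]=[C:2](/c1cccc([N+](=O)[O-])c1)[O:4][SiH3:7])=[O:6]`. The step drawn here, read from left to right, is a 1,5-shift of a silyl group between the two oxygens of a silyl enol ether of a 1,3-dicarbonyl compound.

What do you see on the left? C5 carries a methyl group and the oxygen O6, and O6 carries the silyl group, whose silicon Si7 bears three hydrogens. C5 is double-bonded to C1, and C1 bears one hydrogen. Next to C1 stands C2, a ketone carbon: it is double-bonded to O4 and carries a phenyl ring with a nitro group meta to C2. The molecule therefore holds a chain of five atoms, O6, C5, C1, C2 and O4, with silicon on one end and a carbonyl oxygen free of silicon on the other. As drawn, O6 and C2 stand on the same side of the double bond between C5 and C1.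

Are there any charges to keep track of? The nitro group has its formal plus on nitrogen and its formal minus on one oxygen, on both sides of the arrow, and the molecule as a whole is neutral. Left and right hold the same atoms.

Which bonds change? The O4-Si7 bond forms and the O6-Si7 bond breaks. The other four bonds keep their atoms and change their order: C2-C1 rises to a double bond, C5-O6 rises to a double bond, O4-C2 drops to a single bond, and C1-C5 drops to a single bond. What about the methyl group, the aryl ring and the hydrogen on C1? You will find each of them bonded to the same carbon on both sides.

What is new in the product? C5 is now a ketone carbon beside its methyl group, and C2 now bears the silylated oxygen O4 beside the aryl ring, with O4 and C5 on the same side of the C2-C1 double bond.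

Both barriers count from the reactant at its lowest located minimum, at B3LYP-D3(BJ)/def2-SVP, with geometries and harmonic frequencies of that level, as an ideal gas at 298.15 K and 1 atm; in this class one molecule passes through the saddle point. The Gibbs free energy of activation is the electronic barrier plus the changes in zero-point energy and thermal enthalpy, plus the entropy term, which is minus the temperature times the change in entropy. The barrier goes from 4.5 kcal/mol in electronic energy to 5.3 kcal/mol in free energy: by +0.8 kcal/mol. One molecule keeps its translation and nearly all its rotation: the entropy term alone comes to +1.4 kcal/mol. Over 106 counted reactions of the class: a median of +1.2 kcal/mol, +0.4 kcal/mol to +2.2 kcal/mol for four in five; here it lies inside that range. A margin of 1.0 kcal/mol around the electronic barrier plus 1.2 kcal/mol took in at least four in five of these reactions: keep it for a further reaction. Here: 5.7 kcal/mol by the sum, 5.3 kcal/mol by the calculation: 0.4 kcal/mol apart, inside the margin.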